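At the saddle point of `O[CH2:4]O.N=[C:7]=[N:2]CN>>[H]/N=[C:7](/[NH:2]CN)[CH:4](O)O`, the reacting atoms C4, H4, N2 and C7 form a ring of four atoms. The bonds that change in this step: a carbon-carbon bond forms, a hydrogen-nitrogen bond forms, a carbon-hydrogen bond breaks and a carbon-nitrogen double bond becomes a single bond; the members of its class, steps that start from two molecules, drawn from a public data set and recomputed here, share this pattern. For the class it counts which bonds change and which of them share an atom, nothing else in the molecules; no member has more than 10 non-hydrogen atoms. One molecule is methanediol, whose carbon C4 bears two hydroxyl groups and two hydrogens, one of them H4. The other is a carbodiimide: its central carbon C7 has two double bonds, one to N2 and one to an unlabelled nitrogen that carries a single hydrogen. N2 carries no hydrogen; its other neighbour is a methylene group, which also bears an amino group. The bond C4-H4 breaks, and H4 becomes attached to N2 through the new bond N2-H4. The bond C4-C7 forms, joining the carbon of the diol to the central carbon of the carbodiimide, and N2-C7 drops to a single bond. The product is an amidine, in which C7 bears C4, N2 and a doubly bound nitrogen. C4 now holds two hydroxyl groups, one hydrogen and C7, while N2 holds the former H4, C7 and the methylene group. The two barriers are taken from the separated molecules; one level serves throughout, B3LYP-D3(BJ)/def2-SVP in the gas phase, for geometries and harmonic frequencies too; in this class two molecules meet at the saddle point. Zero-point energy is what a molecule's vibrations keep at absolute zero; a barrier takes in its change from starting point to saddle point. A correction of -3.4 kcal/mol leads from this step's barrier of 71.7 kcal/mol in electronic energy to 68.3 kcal/mol with zero-point energy. Counted over 75 of the class's steps, the correction has a median of -1.8 kcal/mol; the middle four fifths reach from -2.5 kcal/mol to -0.5 kcal/mol; the step told here lies under that range. Taking 1.8 kcal/mol off the electronic barrier of each of these steps gave the one with zero-point energy to within 1.3 kcal/mol in at least four cases in five: the margin to keep. Applied here the rule yields 69.9 kcal/mol, the calculation 68.3 kcal/mol; that leaves 1.6 kcal/mol, which is outside the margin.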